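`COC(=O)C[N+:9]([B-:2](F)(F)[CH2:5][CH:6]=[CH2:7])=[CH2:4]>>COC(=O)C[N:9]([B:2](F)F)[CH2:4][CH2:7][CH:6]=[CH2:5]`

`N#CC[N+:9]([B-:2](F)(F)[CH2:5][CH:6]=[CH2:7])=[CH2:4]>>N#CC[N:9]([B:2](F)F)[CH2:4][CH2:7][CH:6]=[CH2:5]`

As drawn, from left to right, either reaction is a transfer of the allyl group from boron to the imine carbon within the adduct of an allylborane with an imine, over a ring of six, giving an aminoborane.

The single change between the two structures is the group on N9: a (methoxycarbonyl)methyl group in the (methoxycarbonyl)methyl member, a cyanomethyl group in the cyanomethyl member. In each, a methylene joins N9 to the ester group or to the cyano group, and the carbonyl carbon or the nitrile carbon stands two bonds from N9. The two reactants are identical elsewhere. Each carries a formal positive charge on N9, which is double-bonded to the methylene C4 and singly bonded to B2. B2 bears a formal negative charge, two fluorines and an allyl chain, attached through C5, with the double bond between C6 and C7. In both reactions C7-C4 forms and C5-B2 breaks. C7-C6 drops to a single bond, C6-C5 rises to a double bond, and N9-C4 drops to a single bond. N9 is an end of neither the forming nor the breaking bond and keeps its three neighbours; the changed group thus sits on an atom directly bonded to C4 and to B2, the atoms where those two bonds change. In each product, N9 bears the same group as in its reactant, the difluoroboron unit at B2, and a four-carbon chain running C4, C7, C6, C5 that ends in a terminal alkene. Neither N9 nor B2 carries a formal charge there.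

Either member's barrier starts from the reactant at its lowest located minimum; no lower barrier is named where the two lie within 1.0 kcal/mol; one set of geometries, from B3LYP-D3(BJ)/def2-SVP, serves both levels; all barriers here are electronic energies in the gas phase. The members are compared by their boat transition states, and the chair ones are left out. The barriers at M06-2X/def2-TZVP are 12.3 kcal/mol for the (methoxycarbonyl)methyl member and 14.1 kcal/mol for the cyanomethyl member; between the two lies a gap of 1.8 kcal/mol, the (methoxycarbonyl)methyl member being the lower. At ωB97M-V/def2-TZVP, the (methoxycarbonyl)methyl member has a barrier of 13.7 kcal/mol and the cyanomethyl member one of 15.2 kcal/mol; the gap is 1.5 kcal/mol, and the lower barrier is the (methoxycarbonyl)methyl member's. Between M06-2X/def2-TZVP and ωB97M-V/def2-TZVP the two barriers move by +1.4 kcal/mol (the (methoxycarbonyl)methyl member) and +1.1 kcal/mol (the cyanomethyl member); taken as the cyanomethyl member's barrier less the (methoxycarbonyl)methyl member's, the gap is +1.8 kcal/mol at M06-2X/def2-TZVP and +1.5 kcal/mol at ωB97M-V/def2-TZVP, a move of 0.3 kcal/mol. Among 182 counted pairs that 134 reactions of the class form, the same change of level moves a barrier by 0.9 kcal/mol in the median and a pair's gap by 0.2 kcal/mol, sizes without sign; eight of ten gaps move by 0.4 kcal/mol or less; taken over the 130 pairs whose gap is called at M06-2X/def2-TZVP: the same order at ωB97M-V/def2-TZVP in 127, the other order in none, too close to call in 3; this pair is among those counted. Should a further pair of this class come up, the estimate of the gap at ωB97M-V/def2-TZVP is the gap at M06-2X/def2-TZVP, to within 0.4 kcal/mol in eight cases of ten; a barrier by itself moves by 0.9 kcal/mol in the median, at least twice as far as a gap (0.2 kcal/mol); the 0.4 kcal/mol comes from the spread of the gaps' moves and says nothing of the error of either level. Worked on this pair: a move of 0.3 kcal/mol, within the allowance of 0.4 kcal/mol; the order of the two holds, with the (methoxycarbonyl)methyl member the lower at M06-2X/def2-TZVP as at ωB97M-V/def2-TZVP.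

How often such an estimate holds was counted on some computed cases of the class; for further cases it may hold less often.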